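Read as drawn, `CCC/[N:7]=[C:6](\C)[CH:5]=[C:3](C)[CH3:9]>>CCC[NH:7]/[C:6](C)=[CH:5]\[C:3](C)=[CH2:9]` places a propyl group on N7 and a methyl group on the neighbouring C6, while C3 carries the methyl carbon C9 and a second methyl group. The step drawn here, read from left to right, is a [1,5] sigmatropic shift of hydrogen from a methyl group, cis to the imine carbon and facing the lone pair of nitrogen, to the nitrogen of a 1-azadiene, giving a dienamine. The left side is a neutral azadiene whose reacting chain runs N7, C6, C5, C3, C9: N7 is doubly bonded to C6, C6 singly to C5, C5 doubly to C3, and C3 singly to C9. In this molecule N7 bears no hydrogen, C5 bears one, and H9 is one of the three hydrogens on C9. The right side is a neutral isomer of it, a dienamine in which the diene runs C6, C5, C3, C9 and N7 is attached at C6. The new bond is H9-N7, and H9-C9 is lost as H9 passes from C9 to N7. C9-C3 rises to a double bond, which makes C9 a methylene end with two hydrogens. C5-C6 also rises to a double bond. C3-C5 drops to a single bond, and C6-N7 drops to a single bond. In the product N7 carries three single bonds, to the former H9, C6 and the propyl group. A reaction energy is the difference between the reactant and the product, each at its lowest located minimum; one set of geometries, optimised at B3LYP-D3(BJ)/def2-SVP, serves both levels; electronic energies in the gas phase are used throughout. The reaction energy of this step is 1.6 kcal/mol at M06-2X/def2-TZVP, 2.7 kcal/mol at ωB97M-V/def2-TZVP: the reaction energy shifts by +1.1 kcal/mol. Within the class, over 193 counted steps, the median shift is +1.1 kcal/mol, with eight of ten between +0.6 kcal/mol and +1.5 kcal/mol; this step, not one of those counted, lies inside that span. On a further step of the class, add 1.1 kcal/mol to the value at M06-2X/def2-TZVP, and the result estimates that step's reaction energy at ωB97M-V/def2-TZVP, with a margin of 0.5 kcal/mol (how far that span reaches from its median); the margin tells how well the one level can stand in for the other in this class, not how accurate either is. On this step 1.6 kcal/mol plus 1.1 kcal/mol gives 2.7 kcal/mol, which is the value computed at ωB97M-V/def2-TZVP to the tenth; if the 1.1 kcal/mol is left out, the gap comes to 1.1 kcal/mol.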